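`FC(F)(F)[C:7]1=[C:2](C(F)(F)F)[C@:8]2(c3ccc(Br)cc3)O[C@H:4]1[CH:1]=[CH:6]2>>FC(F)(F)[c:7]1[c:2](C(F)(F)F)[c:8](-c2ccc(Br)cc2)o[cH:4]1.[CH:6]#[CH:1]`

`FC(F)[C@@:8]12O[C@@H:4]([CH:1]=[CH:6]1)[C:7](C(F)(F)F)=[C:2]2C(F)(F)F>>FC(F)[c:8]1o[cH:4][c:7](C(F)(F)F)[c:2]1C(F)(F)F.[CH:6]#[CH:1]`

The pair shown is made of two reactions of a single class: from left to right as drawn, a retro-Diels-Alder loss of an alkyne from a 7-oxanorbornadiene to a furan each time.

The single change between the two structures is the group on C8: a 4-bromophenyl group in the 4-bromophenyl member, a difluoromethyl group in the difluoromethyl member. On the left-hand side of each reaction stands one bicyclic molecule, a six-membered carbon ring of C8, C2, C7, C4, C1 and C6 in which one oxygen bridges C8 and C4. C2 and C7 each bear a trifluoromethyl group and are joined by a double bond; C1 and C6 each bear a hydrogen and are joined by a double bond as well. On the right-hand side stand two molecules: a furan, whose five-membered ring holds the oxygen, C8, C2, C7 and C4, and the alkyne made of C6 and C1. In both members, two bonds are gone on the right-hand side: C8-C6 and C4-C1. C1-C6 rises to a triple bond. C8-C2 and C7-C4 rise to double bonds in the furan as drawn with two double bonds, and C2-C7 drops to a single bond. On the left-hand side the changed group stands on the bridgehead atom C8, directly on an atom whose bonds change. On the right-hand side it stands on the furan carbon C8, next to the ring oxygen and next to C2. C4 lies across the oxygen from C8, two bonds from the atom that carries the group.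

One definition serves both members: right-hand side less left-hand side, taken between the separate, relaxed molecules of the two sides; at neither level is a structure relaxed again: reactants and products stand as optimised at B3LYP-D3(BJ)/def2-SVP; the four reaction energies are electronic energies, computed for the gas phase; reaction energies are ranked with their signs, the more negative being the lower, and not ranked at 1.0 kcal/mol or less apart.

At B3LYP-D3(BJ)/def2-SVP the reaction energy of the 4-bromophenyl member is 11.9 kcal/mol and that of the difluoromethyl member 18.1 kcal/mol: the 4-bromophenyl member is lower in reaction energy by 6.2 kcal/mol.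

The reaction energies at ωB97M-V/def2-TZVP are 14.4 kcal/mol (the 4-bromophenyl member) and 18.9 kcal/mol (the difluoromethyl member): the 4-bromophenyl member is lower in reaction energy by 4.5 kcal/mol.

The difluoromethyl member's reaction energy less the 4-bromophenyl member's equals the energy of an exchange on paper, in which the difluoromethyl member's reaction runs forwards and the 4-bromophenyl member's backwards.

Between B3LYP-D3(BJ)/def2-SVP and ωB97M-V/def2-TZVP the shifts in reaction energy are +2.5 kcal/mol for the 4-bromophenyl member, +0.8 kcal/mol for the difluoromethyl member: the difference goes from +6.2 kcal/mol to +4.5 kcal/mol, a change of 1.7 kcal/mol.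

Within the class (202 counted pairs from 157 reactions), one reaction energy shifts by 1.8 kcal/mol and a pair's difference by 0.4 kcal/mol (median sizes); in eight pairs out of ten the difference changes by 1.2 kcal/mol at most; a lower member is named at B3LYP-D3(BJ)/def2-SVP in 108 pairs; at ωB97M-V/def2-TZVP that member stays lower in 98, gives way in none, and the call is too close in 10; this pair was itself counted.

If a further pair from the class is to be judged, take the difference as it stands at B3LYP-D3(BJ)/def2-SVP and use that value at ωB97M-V/def2-TZVP: eight pairs out of ten stay within 1.2 kcal/mol; the ranking is kept in 98 of 108 ranked pairs; for a single reaction energy the median shift is 1.8 kcal/mol, two times the difference's 0.4 kcal/mol or more; what is measured is the change of level, not the error of either level.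

Carried over unchanged, this pair's difference would be off by 1.7 kcal/mol, outside the 1.2 kcal/mol allowed; at B3LYP-D3(BJ)/def2-SVP as at ωB97M-V/def2-TZVP, the lower reaction energy belongs to the 4-bromophenyl member.

How often such an estimate holds was counted on some computed cases of the class; for further cases it may hold less often.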